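Which bonds have to break and which have to be made in `Cl[C:7]1=[C:8](c2ccncc2)[C@@H:1]2CC[C@H:3]1[C:6]2=[O:9]>>[O+:9]#[C-:6].Cl[C:7]1=[CH:3]CC[CH:1]=[C:8]1c1ccncc1`?

The step drawn here, read from left to right, is a cheletropic loss of carbon monoxide from a cyclic ketone to a diene.

The bonds that break are C3-C6 and C1-C6, the links that tie the carbonyl carbon C6 to the rest of the skeleton. No pair of atoms that stands unbonded on the left is bonded on the right.

What is the molecule on the left? It is a bridged bicyclic ketone. C6, with its oxygen O9, forms a one-carbon bridge between the bridgehead carbons C1 and C3.

What are the two molecules on the right? One is carbon monoxide, made up of C6 and O9 and drawn with a positive charge on oxygen and a negative charge on carbon. The other is a six-membered carbocycle with two carbon-carbon double bonds.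

Where do those double bonds lie? C3-C7 rises to a double bond, and C8-C1 rises to a double bond. C7-C8 drops to a single bond, and it joins the two double bonds of the diene. C6-O9 is drawn double in the ketone and triple in carbon monoxide.

What sits at the reacting atoms? C7 bears the chlorine. C8 bears a pyridine ring, bonded through the ring carbon opposite its nitrogen. C1 and C3 each bear one hydrogen.

The two reaction energies told here are taken between the separate, relaxed molecules of the two sides, as the product side's energy less the reactant side's; throughout this class one molecule becomes two; the geometries, the harmonic frequencies and the energies all come from one level, B3LYP-D3(BJ)/def2-SVP in the gas phase; free energies are for ideal gases at 298.15 K, each species at 1 atm.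

This step has an electronic reaction energy of 13.4 kcal/mol; in free energy it stands at -1.7 kcal/mol: a correction of -15.1 kcal/mol.

The entropy term alone comes to -12.2 kcal/mol: two molecules move and turn freely where one did, and what was vibration is now free motion; zero-point energy and thermal enthalpy make up the other -2.9 kcal/mol of the correction.

Leaving the class aside and counting all 8,144 computed steps in which one molecule becomes two, none larger than 24 non-hydrogen atoms, the corrections centre on a median of -15.1 kcal/mol, with four in five between -17.1 kcal/mol and -13.3 kcal/mol; so a step of no known class is estimated by its electronic reaction energy less 15.1 kcal/mol, with 2.0 kcal/mol as the margin. That margin comes from the steps counted, most of which lose a small molecule, and does not hold for every class: many steps that split a molecule take off about 18 kcal/mol.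

In this one class 454 steps are counted: median correction -14.8 kcal/mol, four fifths of them between -15.3 kcal/mol and -14.1 kcal/mol; the step told here stands inside that range.

The class's rule gives a further step's reaction energy in free energy as its electronic reaction energy less 14.8 kcal/mol, give or take 0.7 kcal/mol (how far that range reaches from its median); such a margin covers the correction alone and says nothing of how accurate either reaction energy is.

For this step the coarser estimate, -1.7 kcal/mol, meets the computed value to the tenth.

With the class known, 13.4 kcal/mol less 14.8 kcal/mol comes to -1.4 kcal/mol, which leaves 0.3 kcal/mol to the computed -1.7 kcal/mol, inside the class's margin of 0.7 kcal/mol; of the two the rule by the count of molecules lands nearer. For steps of this kind the more reliable ωB97M-V/def2-TZVP puts the electronic reaction energy about 5 kcal/mol lower than B3LYP-D3(BJ)/def2-SVP does, which would make it about +8 kcal/mol for this step.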